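Let us start with what stands on the board: `C=C[N:4]=[N+:8]=[N-:7]` and `C[C:1](C1CCC1)=[CH2:5]`. In the azide a vinyl group sits on N4, N8 stands in the middle of the chain, and N7 is the bare terminal nitrogen. In the alkene C1 carries a methyl group and a cyclobutyl group, and C5 is a methylene end. We can lay one molecule on the other in two ways, and each way closes a ring of five members.

The substituted carbon at substituted nitrogen path joins N4 to C1 and N7 to C5, and we draw it as `C=C[N:4]=[N+:8]=[N-:7].C[C:1](C1CCC1)=[CH2:5]>>C=C[N:4]1[N:8]=[N:7][CH2:5][C@@:1]1(C)C1CCC1`. The substituted carbon at terminal nitrogen path joins N4 to C5 and N7 to C1, and we draw it as `C=C[N:4]=[N+:8]=[N-:7].C[C:1](C1CCC1)=[CH2:5]>>C=C[N:4]1[N:8]=[N:7][C@:1](C)(C2CCC2)[CH2:5]1`. The same two molecules therefore lead to two products. In `C=C[N:4]1[N:8]=[N:7][CH2:5][C@@:1]1(C)C1CCC1` the carbon bearing the methyl and cyclobutyl groups stands beside the nitrogen bearing the vinyl group. In `C=C[N:4]1[CH2:5][C@@:1](C)(C2CCC2)[N:7]=[N:8]1` that same carbon stands beside N7. On either path two new bonds form, the C1-C5 double bond drops to a single bond, and N4-N8 drops to a single bond too.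

What should the structures alone lead us to? The forecaster reasoned that the two alkyl groups on C1 would raise the filled orbital of the alkene. It reasoned that the azide would be the accepting partner, and that the filled orbital of the alkene would pair with the empty orbital of the azide. The forecaster pictured the larger lobe of that empty orbital on N7. It reasoned that the alkyl groups would push density away from C1, and that the larger lobe of the filled orbital would sit on C5. The forecaster reasoned that the best orbital match would join C5 to N7 and C1 to N4. Against this, the forecaster argued that C1 would become a quaternary centre beside N4 and its vinyl group, and that this placement would carry a penalty. The forecaster expected that the orbital preference would outweigh that penalty, and that the substituted carbon at substituted nitrogen path would have the lower barrier. The forecaster guessed a size for the gap between the two barriers as well.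

Our convention for energies comes now: the setting, unless another is named: electronic energy, ωB97M-V/def2-TZVP//B3LYP-D3(BJ)/def2-SVP, the gas phase, with a barrier measured from the separated molecules. Turning to the ranking of the two paths, the blind forecast that the substituted carbon at substituted nitrogen path would have the lower barrier holds: the barrier in electronic energy above the separated molecules at ωB97M-V/def2-TZVP//B3LYP-D3(BJ)/def2-SVP in the gas phase on the substituted carbon at substituted nitrogen path, 19.7 kcal/mol, is lower than that on the substituted carbon at terminal nitrogen path, 21.4 kcal/mol. The blind forecast of 1.5 kcal/mol for the gap by which the substituted carbon at substituted nitrogen path would lie below the other, both barriers taken in electronic energy above the separated molecules at ωB97M-V/def2-TZVP//B3LYP-D3(BJ)/def2-SVP in the gas phase, came out 0.2 kcal/mol too small, which counts as a hit.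

Now we walk up to the saddle points, where the reacting atoms form a ring of five atoms on each path. Reading the optimised structures, N4-C1 at the transition state of the substituted carbon at substituted nitrogen path, 2.24 Å, is longer than N7-C5, 2.11 Å. Over on the other side of the board, N4-C5 at the transition state of the substituted carbon at terminal nitrogen path, 2.17 Å, and N7-C1, 2.16 Å, are about the same.

With both saddle points drawn, we can write the comparison of the paths beneath them. The substituted carbon at substituted nitrogen path is favoured over the substituted carbon at terminal nitrogen path, of the paths computed. In the calculation, the barrier in electronic energy above the separated molecules at ωB97M-V/def2-TZVP//B3LYP-D3(BJ)/def2-SVP in the gas phase of the substituted carbon at substituted nitrogen path lies 1.7 kcal/mol below that of the substituted carbon at terminal nitrogen path.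

What sets the two saddle points apart? For the question of how far the bonds have come, we need a definition: the bond orders are of Wiberg's kind, in the IAO basis, at B3LYP-D3(BJ)/def2-SVP. Synchronicity is the next entry we write up, and the synchronicity at the transition state of the substituted carbon at substituted nitrogen path, 0.85, is smaller than that at the transition state of the substituted carbon at terminal nitrogen path, 0.97. On that same footing, the mean share of their change in bond order that the two forming bonds have made at the transition state of the substituted carbon at terminal nitrogen path, 34%, and that at the transition state of the substituted carbon at substituted nitrogen path, 33%, are about the same. Placing each saddle point along its own path, the transition state is early in both paths.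

Now the products at the far end of each path. The reaction energy in electronic energy between the separate, relaxed molecules of the two sides at ωB97M-V/def2-TZVP//B3LYP-D3(BJ)/def2-SVP in the gas phase on the substituted carbon at substituted nitrogen path, -31.9 kcal/mol, is higher than that on the substituted carbon at terminal nitrogen path, -35.4 kcal/mol.

We finish on the barriers from the geometry calculations themselves, where the barrier in electronic energy above the separated molecules at B3LYP-D3(BJ)/def2-SVP in the gas phase on the substituted carbon at terminal nitrogen path, 14.6 kcal/mol, is higher than that on the substituted carbon at substituted nitrogen path, 12.6 kcal/mol.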